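`C=[N:5][C@H:1](C)[NH:8][CH:9]=O`

Take the bonds C9-N5, N8-C9 and C1-N5 in `C=[N:5][C@H:1](C)[NH:8][CH:9]=O>>[H]/[N:8]=[CH:1]\C.C=[N:5][CH:9]=O`: which has to be made and which have to be broken? This step is classed by the bonds that change in it: a carbon-nitrogen bond forms, two carbon-nitrogen bonds break and a carbon-nitrogen single bond becomes a double bond; the other members are steps that start from one molecule, taken from a public data set and computed anew, that share this pattern. Membership goes by the changing bonds and by which of them share an atom, not by what else the molecule bears; the largest member has 10 non-hydrogen atoms.

The reactant is one molecule, and you can read it outward from C1. C1 is a stereocentre carrying one hydrogen, a methyl group and two nitrogens, N5 and N8. N5 is an imine nitrogen, with a double bond to a methylene carbon and a single bond to C1. N8 is an amide nitrogen: it bears one hydrogen and links C1 to C9. And what is C9? It is a formyl carbon, with one hydrogen and a double bond to oxygen.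

What has to be made? C9-N5 forms, and the formyl group passes from N8 to N5. What has to be broken? N8-C9 breaks and C1-N5 breaks, while C1-N8 rises to a double bond. At the saddle point the reacting atoms form a ring of four atoms.

What comes out? You get two molecules. One is an imine in which C1, bearing its hydrogen and methyl group, has a double bond to N8, which bears one hydrogen. In the other, N5 stands between the methylene carbon and the formyl carbon C9.

Both barriers are electronic energies in the gas phase, counted from the minimum at the reactant end of the path, on geometries from B3LYP-D3(BJ)/def2-SVP. From B3LYP/def2-SVP to B3LYP-D3(BJ)/def2-SVP this step's barrier goes from 60.1 kcal/mol to 59.0 kcal/mol: by -1.1 kcal/mol. Over 162 steps of the class, computed alike, that change has a median of -0.7 kcal/mol; its middle eight tenths run from -1.6 kcal/mol to +0.2 kcal/mol: this step lies inside that span. The class moves by -0.7 kcal/mol in the median, by less than its allowance; on a single step the median may help or not; what carries over to a next step computed alike is the barrier at B3LYP/def2-SVP plus the class's median, with an allowance of 0.9 kcal/mol, as an estimate of the barrier at B3LYP-D3(BJ)/def2-SVP: in the class itself that held for eight of ten or more of the steps. With nothing added this step's barriers at B3LYP/def2-SVP and at B3LYP-D3(BJ)/def2-SVP lie 1.1 kcal/mol apart; the sum with the median, 59.4 kcal/mol, is 0.4 kcal/mol off, within the allowance. This step belongs to the 162 steps counted.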